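`COC(=O)[C:1]1=[C:3](C)[CH2:9][C:8](=O)[O:2][CH2:6]1`

The methyl ester group sits on C1 and a methyl group on C3, the two carbons of the ring double bond in the reactant of this reaction: `COC(=O)[C:1]1=[C:3](C)[CH2:9][C:8](=O)[O:2][CH2:6]1>>COC(=O)[C:1]([C:3](C)=[CH2:9])=[CH2:6].O=[C:8]=[O:2]`. The step drawn here, read from left to right, is a retro-hetero-Diels-Alder loss of carbon dioxide from a 3,6-dihydro-2-pyranone to a diene. The reactant is a six-membered ring of five carbons and one oxygen, with the atoms C1, C3, C9, C8, O2 and C6 in turn around it. C1 carries the ester group through that group's carbonyl carbon, and its ring neighbours are C3 and the methylene carbon C6. C3 carries the methyl group, and its other ring neighbour is the methylene carbon C9. C9 is bonded to C8, the carbonyl carbon of the ring ester. C8 bears an exocyclic carbonyl oxygen and is singly bonded to the ring oxygen O2, and O2 is bonded to C6, which closes the ring. C6 and C9 each bear two hydrogens and no other substituent. Two bonds break, C9-C8 and C6-O2, and both are ring bonds. C8, O2 and the exocyclic oxygen leave as carbon dioxide, and in that molecule O2-C8 rises to a double bond. In the same step C9-C3 rises to a double bond, C1-C6 rises to a double bond, and C3-C1 drops to a single bond. The open chain of C6, C1, C3 and C9 is the diene, with a methylene end at C6 and another at C9. The ester group and the methyl group stay on the carbons that bore them in the ring. Both barriers are electronic energies in the gas phase, counted from the reactant at its lowest located minimum, on geometries from B3LYP-D3(BJ)/def2-SVP. The barrier of this step: 45.3 kcal/mol at M06-2X/def2-TZVP; 44.1 kcal/mol at ωB97M-V/def2-TZVP; the move, -1.2 kcal/mol. Eight of ten of the 476 steps of its class computed alike show a move between -1.8 kcal/mol and -0.9 kcal/mol, with a median of -1.4 kcal/mol: this step lies inside that span. The barrier at M06-2X/def2-TZVP with the class's median added came within 0.5 kcal/mol of the barrier at ωB97M-V/def2-TZVP in eight of ten or more of these steps: allow for as much on a next step of the class. On this step itself 45.3 kcal/mol with the median added gives 43.9 kcal/mol, 0.2 kcal/mol from the 44.1 kcal/mol at ωB97M-V/def2-TZVP: within that allowance.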